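I begin with the drawing. The step is `COc1ccc([C@@H:5]2[CH2:1][C:3](C(F)(F)F)=[N:6]2)cc1>>COc1ccc(/[CH:5]=[N:6]/[C:3](C(F)(F)F)=[CH2:1])cc1`. The reactant holds a four-membered ring. Walking round it, I meet C1, C3, N6 and C5. C1 is a methylene carbon with two hydrogens and no other group. C3 carries the trifluoromethyl group and is drawn doubly bonded to N6. N6 carries no substituent beyond its two ring neighbours. C5 carries one hydrogen and a phenyl ring with a methoxy group at the para position. C1 lies between C3 and C5 on one side of the ring, and N6 lies between them on the other. So the aryl group stands on one end of the bond that goes, and the methylene carbon is the other end. The step drawn here, read from left to right, is a four-electron ring opening of a 1-azetine.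

Now I compare the two sides. The product has no four-membered ring. C1-C5 breaks. C1-C3 rises to a double bond, and C1 becomes a terminal methylene carbon. N6-C5 rises to a double bond. C3-N6 drops to a single bond. C3 keeps its trifluoromethyl group. C5 keeps its aryl group and its hydrogen. N6 stays bonded to both C3 and C5, so the chain runs from C1 through C3 and N6 to C5. That settles the bookkeeping.

I need my terms in place. The level is B3LYP-D3(BJ)/def2-SVP in the gas phase and the energies are given in electronic energy, unless something else is named; a barrier is counted from the minimum at the reactant end of the path. By bond order is meant the Wiberg bond order in the IAO basis. The path runs in one stage.

I look at the distance between C1 and C5 on the climb. At 24% of the stretch of the path in which the bonds change the electronic energy at B3LYP-D3(BJ)/def2-SVP in the gas phase is 20.9 kcal/mol above the minimum at the reactant end of the path, with C1-C5 at 1.94 Å (bond order 0.75).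

Where does the transition state lie? The transition state lies at 39% of the stretch of the path in which the bonds change. How far has the bond change come there? Judged by how far the bond change has come at the transition state, 44% (under 40% early, over 60% late), the transition state is central; the per cent of the stretch says where it lies on the way, which is another measure. How high is the barrier to breaking C1-C5? The calculation gives a barrier in electronic energy above the minimum at the reactant end of the path at B3LYP-D3(BJ)/def2-SVP in the gas phase that comes to 24.4 kcal/mol. Beside it stands a barrier in electronic energy above the minimum at the reactant end of the path at ωB97M-V/def2-TZVP//B3LYP-D3(BJ)/def2-SVP in the gas phase that comes to 28.5 kcal/mol. Where does C1-C5 pass the midpoint of its change? C1-C5 reaches half of its change at 43% of the stretch of the path in which the bonds change.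

I look at C1 and C5 again. At 95% of the stretch of the path in which the bonds change the electronic energy at B3LYP-D3(BJ)/def2-SVP in the gas phase is 4.4 kcal/mol above the minimum at the reactant end of the path, with C1-C5 at 2.52 Å (bond order 0.12). The point at 95% of that stretch is not the path's end: its energy stands 20.3 kcal/mol above the minimum at the product end of the path. The step comes out with a reaction energy of -15.9 kcal/mol in electronic energy between the minima at the two ends of the path at B3LYP-D3(BJ)/def2-SVP in the gas phase.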